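Which groups sit on or next to the reacting atoms in `[CH:4]#[N+:9][NH-:6].C1COC([C:3]#[N:8])O1>>C1COC([c:3]2[nH:6][n:9][cH:4][n:8]2)O1`? In `[CH:4]#[N+:9][NH-:6]` each end carries one hydrogen: C4 at the carbon end and N6 at the nitrogen end, with N9 between them. N9 bears the formal positive charge and N6 the formal negative charge. In `[N:8]#[C:3]C1OCCO1` the cyano group has N8 at its open end, and C3 is joined to a carbon of a dioxolane ring, the one that bears both ring oxygens.

The step drawn here, read from left to right, is a 1,3-dipolar cycloaddition of a nitrile imine to a nitrile.

Which bonds are new? Two bonds form: C4-N8 joins the carbon end of the nitrile imine to the cyano nitrogen, and N6-C3 joins its nitrogen end to the cyano carbon. C4-N9 and N8-C3, each drawn triple in its reactant, stand as ring bonds in the product.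

What does the product bear? In `[cH:4]1[n:9][nH:6][c:3](C2OCCO2)[n:8]1` a triazole ring is new. C4 and N6 each bear a hydrogen, C3 bears the dioxolane ring, and the formal charges are gone.

Barriers from the separated molecules, in electronic energy, in the gas phase, on geometries optimised at B3LYP-D3(BJ)/def2-SVP.

This step's barrier reads 4.2 kcal/mol at B3LYP-D3(BJ)/def2-SVP and 7.0 kcal/mol at B3LYP-D3(BJ)/def2-TZVP, a move by +2.8 kcal/mol. Among the 39 steps of its class computed alike the median move is +3.6 kcal/mol; between +2.6 kcal/mol and +4.2 kcal/mol lie eight of ten: this step lies inside that span. For a next step of this class computed alike, add the class's median to its barrier at B3LYP-D3(BJ)/def2-SVP and allow 1.0 kcal/mol either way for the barrier at B3LYP-D3(BJ)/def2-TZVP: of the steps counted, eight of ten or more bear that out. This step's own barriers, 4.2 kcal/mol at B3LYP-D3(BJ)/def2-SVP and 7.0 kcal/mol at B3LYP-D3(BJ)/def2-TZVP, differ by 2.8 kcal/mol; with the median added the sum reads 7.8 kcal/mol and misses by 0.8 kcal/mol: within the allowance. The 39 steps counted include this step.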